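Let us put the two partners on the board, `[CH:7]#[N+:4][S-:1]` and `C[C:3](C)=[CH:2]c1cccnc1`. We read the dipole from left to right: C7 carries one hydrogen, N4 sits in the middle and S1 is the other end. On the alkene, C3 carries two methyl groups, and C2 carries a hydrogen and the 3-pyridyl ring. Joining them as drawn gives `[CH:7]#[N+:4][S-:1].C[C:3](C)=[CH:2]c1cccnc1>>C[C:3]1(C)[CH:7]=[N:4][S:1][C@@H:2]1c1cccnc1`. C7-C3 forms and S1-C2 forms, and the two partners become one ring. Across the alkene, C3-C2 drops to a single bond, and in the dipole, C7-N4 drops from a triple to a double bond.

Now we make one change and leave everything else alone: the 3-pyridyl ring on C2 gives way to a formyl group, and the alkene becomes `C[C:3](C)=[CH:2]C=O`. The group we swap sits directly on C2, an atom that takes a new bond. C3 with its two methyl groups stays the same in both members.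

The forecaster reasoned that this dipole would want an electron-poor alkene to bring the frontier orbitals closer. The forecaster argued that a formyl group would pull density out of the double bond and would lower its empty orbital strongly. The forecaster judged that a 3-pyridyl ring would withdraw only mildly and would have to twist to make room for the sulfur. The forecaster expected the formyl member to have the lower barrier and guessed how wide the gap would be.

We need energies now: energies are given in electronic energy at ωB97M-V/def2-TZVP//B3LYP-D3(BJ)/def2-SVP in the gas phase, unless something else is named, and a barrier is counted from the separated molecules. The order of the two members: the blind forecast that the formyl member would have the lower barrier holds: the barrier in electronic energy above the separated molecules at ωB97M-V/def2-TZVP//B3LYP-D3(BJ)/def2-SVP in the gas phase for the 3-pyridyl member, 12.0 kcal/mol, is higher than that for the formyl member, 9.2 kcal/mol. The blind forecast of 2.5 kcal/mol for the gap by which the formyl member would lie below the other, both barriers taken in electronic energy above the separated molecules at ωB97M-V/def2-TZVP//B3LYP-D3(BJ)/def2-SVP in the gas phase, came out 0.3 kcal/mol too small, which counts as a hit. Written as one number for the pair, the barrier in electronic energy above the separated molecules at ωB97M-V/def2-TZVP//B3LYP-D3(BJ)/def2-SVP in the gas phase of the 3-pyridyl member lies 2.8 kcal/mol above that of the formyl member.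

Now we go to each transition state and take the bonds in turn. Bond orders are Wiberg bond orders in the IAO basis and charges are IAO charges, at B3LYP-D3(BJ)/def2-SVP. The swapped group sits on C2, and the bond to ask about next is S1-C2. S1-C2 at the transition state of the 3-pyridyl member, 2.95 Å, is longer than that bond at the transition state of the formyl member, 2.89 Å. The other forming bond, C7-C3, goes to the carbon with the two methyl groups. C7-C3 at the transition state of the formyl member, 2.17 Å, and that bond at the transition state of the 3-pyridyl member, 2.19 Å, are about the same. Placing the saddle point on the path for the pair, the transition state is early in both members.

Where does the step end? The reaction energy in electronic energy between the separate, relaxed molecules of the two sides at ωB97M-V/def2-TZVP//B3LYP-D3(BJ)/def2-SVP in the gas phase for the formyl member, -49.1 kcal/mol, is higher than that for the 3-pyridyl member, -51.4 kcal/mol.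

Back at the transition states, we read the charges on the two alkene carbons. The charge on C2 at the transition state of the 3-pyridyl member, -0.14 e, is more positive than that at the transition state of the formyl member, -0.19 e. Beside it, the charge on C3 at the transition state of the formyl member, 0.05 e, is more positive than that at the transition state of the 3-pyridyl member, 0.02 e. Now sulfur, the atom that meets C2. The charge on S1 at the transition state of the formyl member, 0.07 e, is more positive than that at the transition state of the 3-pyridyl member, 0.00 e.

Does the charge on S1 go along with the barrier in this pair?

In this pair the lower barrier in electronic energy above the separated molecules at ωB97M-V/def2-TZVP//B3LYP-D3(BJ)/def2-SVP in the gas phase goes with the more positive charge on S1 at the transition state.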